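Look at this step with me, and keep the labels in front of you: `c1ccc([N+:1](=[CH2:9])[O-:8])cc1.FC(F)C[C:7]#[CH:5]>>FC(F)C[C:7]1=[CH:5][O:8][N:1](c2ccccc2)[CH2:9]1`. The forecaster thought that this small three-atom unit would be a fairly reactive partner with an open carbon end at C9. That end carries only hydrogens, and you can see the phenyl ring sitting on N1.

The step drawn here, read from left to right, is a 1,3-dipolar cycloaddition of a nitrone to an alkyne. Partner A is `[CH2:9]=[N+:1]([O-:8])c1ccccc1`, which bears N1, O8 and C9, and partner B is `[CH:5]#[C:7]CC(F)F`, which bears C5 and C7.

Now read the drawing as you would on the board. C9 is joined to N1, and N1 is joined to O8. C7 carries the chain with the two fluorines, and C5 is the terminal carbon with its hydrogen. Which bonds are new? C9-C7 forms and O8-C5 forms, so a ring of five atoms closes: C9, N1, O8, C5 and C7. In the same step C9-N1 drops to a single bond, and the triple bond C7-C5 is drawn as a double bond in the product.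

What height would you guess for the climb from these structures alone? The forecaster reasoned that the difluoromethyl group would act on the triple bond only inductively through the saturated linker. It expected little polarisation of that triple bond. The forecaster judged this orientation to be the less favoured one, with C9 on the substituted carbon and O8 on the terminal carbon, and it concluded that the barrier should sit somewhat above that of an activated alkyne.

And the two new bonds at the saddle point? The forecaster mistook C9 for the nucleophilic end, which in a nitrone is the oxygen. It expected the carbon-carbon bond to be a little more developed than the carbon-oxygen bond. What about the overall look? The forecaster pictured a ring only partly closed and an alkyne only moderately bent, and it concluded that the transition state would be central.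

Let us turn to the calculation, and you need the terms before any energy: the level is ωB97M-V/def2-TZVP//B3LYP-D3(BJ)/def2-SVP in the gas phase, the energies are given in electronic energy and a barrier is counted from the complex of the two partners, unless something else is named. Where do the frontier orbitals sit? Partner A offers the HOMO of partner A at -6.2 eV at B3LYP-D3(BJ)/def2-SVP and the LUMO of partner A at -1.6 eV at B3LYP-D3(BJ)/def2-SVP. Partner B offers the HOMO of partner B at -7.8 eV at B3LYP-D3(BJ)/def2-SVP and the LUMO of partner B at 0.7 eV at B3LYP-D3(BJ)/def2-SVP. Pair them across the two molecules, and the gap from the HOMO of partner B to the LUMO of partner A at B3LYP-D3(BJ)/def2-SVP, 6.2 eV, is smaller than the gap from the HOMO of partner A to the LUMO of partner B at B3LYP-D3(BJ)/def2-SVP, 6.8 eV.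

What is the climb made of, if you start from the separated molecules? The 9.7 kcal/mol of electronic energy to distort partner A, the 9.8 kcal/mol of electronic energy to distort partner B and the electronic interaction energy of -15.3 kcal/mol between them add up to the barrier of 4.2 kcal/mol in electronic energy above the separated molecules at B3LYP-D3(BJ)/def2-SVP in the gas phase.

How high is it from the complex? The calculation gives an 18.3 kcal/mol barrier in electronic energy above the complex of the two partners at ωB97M-V/def2-TZVP//B3LYP-D3(BJ)/def2-SVP in the gas phase. The blind forecast of 18.5 kcal/mol for the barrier in electronic energy above the complex of the two partners at ωB97M-V/def2-TZVP//B3LYP-D3(BJ)/def2-SVP in the gas phase came out 0.2 kcal/mol too high, which counts as a hit. Across the whole step you then have a reaction energy of -45.4 kcal/mol in electronic energy between the minima at the two ends of the path at ωB97M-V/def2-TZVP//B3LYP-D3(BJ)/def2-SVP in the gas phase.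

Back to the saddle point, and take the new bonds one at a time. The optimised structure has C9-C7 measuring 2.20 Å at the transition state. Concerning that carbon-carbon contact, the forecast of 2.20 Å for C9-C7 came out exactly right, which counts as a hit. Now look at the other new bond, with O8-C5 measuring 2.15 Å. The forecast of 2.28 Å for O8-C5 came out 0.13 Å too long, which counts as a hit. For scale, the finished ring has C9-C7 measuring 1.51 Å at the product end of the path and O8-C5 measuring 1.35 Å.

Now take a second ruler: the bond orders are of Wiberg's kind, in the IAO basis, at B3LYP-D3(BJ)/def2-SVP. The bond order of C9-C7 at the transition state, 0.33, and that of O8-C5, 0.30, are about the same. The bonds already present in the partners stand at a C9-N1 bond order of 1.38 at the transition state, a C7-C5 bond order of 2.51 and an N1-O8 bond order of 1.23. How far along the path does that put the new bonds? C9-C7 has covered 33% of the way to its product bond order, and O8-C5 has covered 27% of the way to its product bond order. The two forming bonds have made 30% of their change in bond order on average. The blind forecast that the transition state would be central does not hold: the saddle point is early.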